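What happens, bond by bond, in the step `CO[C:2]1=[CH:6][C@H:5](c2ccccc2)[N:7]=[N:1][CH2:3]1>>CO[C:2](/[CH:6]=[CH:5]\c1ccccc1)=[CH2:3].[N:7]#[N:1]`, and how high is its barrier?

The bonds that have to break are C5-N7 and C3-N1; the drawing shows no new bond between atoms that were apart. C2-C3 and C5-C6 each rise to a double bond, C6-C2 drops to a single bond, and N1-N7 rises to a triple bond, which releases dinitrogen. As drawn, from left to right, this step is a retro-Diels-Alder loss of dinitrogen from a 3,6-dihydropyridazine to a diene.

The ring as drawn has six members. Both breaking bonds tie the nitrogen pair to the carbon chain: C5-N7 at the carbon that carries the phenyl group, C3-N1 at a methylene carbon. The methoxy group stands on C2, which is bonded to C3 and C6, so it sits on neither breaking bond. Two questions are open. How long are the two breaking bonds at the saddle point, and how far has each of them come?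

The reactant has a C5-N7 distance of 1.52 Å at the reactant end of the path and a C3-N1 distance of 1.49 Å. The saddle point has 1.97 Å for C5-N7 and 1.77 Å for C3-N1 at the transition state. By bond order is meant the Wiberg bond order in the IAO basis, by charge the IAO charge, at B3LYP-D3(BJ)/def2-SVP. In these terms, the bond order of C3-N1 at the transition state, 0.64, is larger than that of C5-N7, 0.49. C5-N7 has covered 47% of the way to its product bond order at the transition state, and C3-N1 has covered 34% of the way to its product bond order. On average the two breaking bonds stand at 41% of their change in bond order.

What of the bonds in the carbon chain and between the nitrogens? The saddle point has a bond order of 1.27 for C5-C6, a bond order of 1.20 for C2-C3 and a bond order of 1.50 for C6-C2, and the nitrogen pair stands at a bond order of 2.35 for N1-N7.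

Where on the path does this structure lie, and is anything else met along the way? This is a central transition state, and the path has a single stage.

How high is the climb, and where does the step end? Unless something else is named, barriers are counted from the minimum at the reactant end of the path and given in electronic energy, in the gas phase, at ωB97M-V/def2-TZVP//B3LYP-D3(BJ)/def2-SVP. The calculation gives a 16.3 kcal/mol barrier in electronic energy above the minimum at the reactant end of the path at ωB97M-V/def2-TZVP//B3LYP-D3(BJ)/def2-SVP in the gas phase. Beyond the saddle point, with the diene and dinitrogen formed, comes a -33.3 kcal/mol reaction energy in electronic energy between the minima at the two ends of the path at ωB97M-V/def2-TZVP//B3LYP-D3(BJ)/def2-SVP in the gas phase.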